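The 2-chlorophenyl member: `C[N+:6](C)([C@@H:7](c1ccccc1Cl)[CH:5]=[CH2:3])[O-:9]>>C[N:6](C)[O:9][CH2:3]/[CH:5]=[CH:7]/c1ccccc1Cl`. The isopropyl member: `CC(C)[C@H:7]([CH:5]=[CH2:3])[N+:6](C)(C)[O-:9]>>CC(C)/[CH:7]=[CH:5]/[CH2:3][O:9][N:6](C)C`.

One class holds both reactions shown: taken from left to right as drawn, either one is a [2,3]-Meisenheimer rearrangement of an allylic amine oxide.

Common to both reactions: the left-hand side is an amine oxide, with a formal plus charge on N6 and a formal minus charge on O9. N6 carries two methyl groups, O9 and C7, and C7 carries a vinyl unit made of C5 and C3, with C3 as its methylene end. The right-hand side is a neutral open chain that runs from N6 through O9, C3 and C5 to C7. The bond changes are the same for the two members. C3-O9 is the new bond, and C7-N6 breaks. C3-C5 drops to a single bond, and C5-C7 rises to a double bond, drawn trans. The one group that changes sits on C7: a 2-chlorophenyl ring in the 2-chlorophenyl member, with the chlorine on the ring carbon next to the point of attachment, and an isopropyl group in the isopropyl member. On the left-hand side, C7 is an atom of the bond that breaks. On the right-hand side, the group is on C7 as well, now an alkene carbon of C5-C7, three bonds from O9.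

Structures are not part of the comparison: reactants and products are those optimised at B3LYP-D3(BJ)/def2-SVP for both levels; gas phase and electronic energy are common to the four reaction energies; which member has the lower, that is the more negative, reaction energy is said only for differences above 1.0 kcal/mol; right-hand side less left-hand side, taken between the reactant and the product, each at its lowest located minimum: that is either member's reaction energy.

At M06-2X/def2-TZVP the reaction energy of the 2-chlorophenyl member is -13.7 kcal/mol and that of the isopropyl member -14.3 kcal/mol, 0.6 kcal/mol from each other: no lower member is named.

At ωB97M-V/def2-TZVP, -13.3 kcal/mol is computed as the reaction energy of the 2-chlorophenyl member, -14.5 kcal/mol as that of the isopropyl member: a difference of 1.2 kcal/mol, and the isopropyl member lies lower.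

The difference, the isopropyl member's reaction energy less the 2-chlorophenyl member's, is itself a reaction energy: that of a formal exchange, the isopropyl member's reaction run forwards and the 2-chlorophenyl member's run backwards.

The 2-chlorophenyl member's reaction energy shifts by +0.4 kcal/mol between M06-2X/def2-TZVP and ωB97M-V/def2-TZVP; the isopropyl member's shifts by -0.2 kcal/mol; with its sign, the difference is -0.6 kcal/mol before and -1.2 kcal/mol after the change, 0.6 kcal/mol apart.

For this class the count runs over 128 pairs, which draw on 81 reactions: a reaction energy shifts by 0.8 kcal/mol in the median, a difference by 0.3 kcal/mol (sizes only); eight in ten differences change by 0.5 kcal/mol at most; of 79 pairs with a lower member at M06-2X/def2-TZVP, that member is still the lower at ωB97M-V/def2-TZVP in 72, the other one in none, and the call is too close in 7; this pair is one of the pairs counted for the class.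

On a further pair from this class, the difference at M06-2X/def2-TZVP is kept as the estimate at ωB97M-V/def2-TZVP, with 0.5 kcal/mol either way covering eight cases out of ten; of the 79 ranked pairs the ranking survives in 72; for a single reaction energy the median shift is 0.8 kcal/mol: at least twice a difference's 0.3 kcal/mol; agreement between the two settings is counted; the accuracy of either level is a separate matter.

The rule, applied to this pair, misses by 0.6 kcal/mol, outside the 0.5 kcal/mol allowed; the call is too close at M06-2X/def2-TZVP; at ωB97M-V/def2-TZVP the lower reaction energy belongs to the isopropyl member.

How often such an estimate holds was counted on some computed cases of the class; for further cases it may hold less often.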